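The reactant `C[C:9](=[O:7])[CH2:6]C[OH:4]` carries a methyl group on the carbonyl carbon C9, and C9 is doubly bonded to O7. Next to C9 sits C6, a methylene carbon that bears H6. A further methylene carbon links C6 to the hydroxyl oxygen O4, which holds H4. In the product `C[C@@H:9]([OH:7])[C@H:6]1C[O:4]1` the oxygen O4 is part of a ring of three atoms, and C9 bears a hydroxyl group and a hydrogen.

Which bonds must change? H6 leaves C6 and ends on C9: C6-H6 breaks and C9-H6 forms. H4 leaves O4 and ends on O7: O4-H4 breaks and O7-H4 forms. The bond C6-O4 forms and closes the small ring. The bond C9-O7 drops to a single bond. At the transition state the reacting atoms form a ring of six atoms.

What would one expect from the structures alone? The forecaster reasoned that a carbonyl double bond and an open-chain alcohol are traded for a small ring and a secondary alcohol. It reasoned that the product should therefore lie above the reactant, and that the transition state should be late. The forecaster thought that a hydrogen shift onto C9 joined to a cyclic proton transfer, with no catalyst and no solvent, should make the barrier very high. The forecaster assumed that the changes could not all run at once, and it expected a path in two stages through a single transition state. The proton transfer and the ring closure were expected to develop at the start, with the hydrogen shift completing afterwards. Within that shift, the forecaster argued that C6-H6 should lengthen before C9-H6 becomes a real bond, since C9 would have to give up its carbonyl character before it could bind the hydrogen.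

Two conventions come before the numbers. For everything that follows, energies are given in electronic energy at B3LYP-D3(BJ)/def2-SVP in the gas phase, unless something else is named, and a barrier is counted from the minimum at the reactant end of the path. Throughout, by bond order is meant the Wiberg bond order in the IAO basis.

Where do the atoms stand at the top of the path? The things to look at there are the migrating hydrogen H6 between its two carbons, the proton H4 between its two oxygens, and the distance from O4 to C6. In the calculation, 41% into the stretch of the path in which the bonds change, the electronic energy at B3LYP-D3(BJ)/def2-SVP in the gas phase stands at 80.0 kcal/mol above the minimum at the reactant end of the path; C9-H6 is 1.20 Å long (bond order 0.68), C6-O4 is 2.05 Å long (0.35), O7-H4 is 1.32 Å long (0.36), C6-H6 is 1.76 Å long (0.18), O4-H4 is 1.15 Å long (0.51).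

Where on the path is that top? On its position, the blind forecast that the transition state would be late does not hold: judged by how far the bond changes have come, the transition state is central.

How high is it? The optimised path has a barrier of 80.0 kcal/mol in electronic energy above the minimum at the reactant end of the path at B3LYP-D3(BJ)/def2-SVP in the gas phase. A single-point energy on the same geometry yields a barrier of 82.8 kcal/mol in electronic energy above the minimum at the reactant end of the path at ωB97M-V/def2-TZVP//B3LYP-D3(BJ)/def2-SVP in the gas phase. As to the height, the blind forecast of 68.0 kcal/mol for the barrier in electronic energy above the minimum at the reactant end of the path at B3LYP-D3(BJ)/def2-SVP in the gas phase came out 12.0 kcal/mol too low.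

Do the bonds change one after the other? For the hydrogen shift and the ring closure, along the path C6-H6 changes before C6-O4. The other bond of the shift can be set against the ring closure as well: along the path C9-H6 changes before C6-O4. For the shift and the proton transfer, along the path C6-H6 changes before O4-H4. The forecast that the proton transfer and the ring closure would develop ahead of the hydrogen shift therefore does not hold.

What of the two bonds to H6 themselves? The blind forecast that C6-H6 would change before C9-H6 along the path does not hold: along the path C6-H6 and C9-H6 change together.

Does the path fall into separate parts? The forecast that the path would run in two stages does not hold: along the path the bonds change in one stage.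

What remains to be done near the product end? The bond to look at next is C6-O4, which closes the ring of three atoms, beside the two bonds to H4. Close to the end of the stretch, 95% into the stretch of the path in which the bonds change, the electronic energy at B3LYP-D3(BJ)/def2-SVP in the gas phase stands at 40.2 kcal/mol above the minimum at the reactant end of the path; C9-H6 is 1.11 Å long (bond order 0.92), C6-O4 is 1.63 Å long (0.85), O7-H4 is 0.98 Å long (0.77), C6-H6 is 2.13 Å long (0.00), O4-H4 is 1.70 Å long (0.10).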